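`CC[C@@:2]1(c2cccc(Cl)c2)[CH2:7][C:3](=O)[O:6]1`

Start with what the drawing can vouch for. The ring has four atoms: C2, C7, C3 and O6. C2 is a quaternary carbon, and besides C7 and O6 it bears an ethyl group and a phenyl ring with a chlorine in the meta position. C7 is a bare methylene. C3 is the carbonyl carbon, bonded to C7 and to the ring oxygen O6.

Which bonds can go? The fork has two branches, and each cuts two of the four ring bonds. One branch is `CC[C@@:2]1(c2cccc(Cl)c2)[CH2:7][C:3](=O)[O:6]1>>CC[C:2](c1cccc(Cl)c1)=[CH2:7].O=[C:3]=[O:6]`. Here C7-C3 breaks and C2-O6 breaks, C7-C2 rises to a double bond and O6-C3 rises to a double bond, and an alkene and carbon dioxide part. The other branch is `CC[C@:2]1(c2cccc(Cl)c2)[CH2:7][C:3](=O)[O:6]1>>CC[C:2](c1cccc(Cl)c1)=[O:6].O=[C:3]=[CH2:7]`. Here C7-C2 breaks and O6-C3 breaks, C7-C3 rises to a double bond and C2-O6 rises to a double bond, and a ketone and ketene part. The reactants drawn for the two branches are mirror images, but either enantiomer can take either path.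

What could anyone claim from the structures alone? The forecaster reasoned that a tertiary benzylic C2 would stabilize positive charge during the stretching of C2-O6. It reasoned that carbon dioxide and a conjugated alkene would be stable products. The forecaster thought O6-C3 the strongest bond of the ring. It argued that the bare methylene C7 would offer no good stabilization of charge on the ketene path. It judged ketene a less favourable product. The forecaster expected that the loss of carbon dioxide path would have the lower barrier. It guessed a size for the gap as well.

What follows is electronic energy at ωB97M-V/def2-TZVP on geometries from B3LYP-D3(BJ)/def2-SVP in the gas phase wherever nothing else is named, with each barrier counted from the reactant at its lowest located minimum. The blind forecast that the loss of carbon dioxide path would have the lower barrier holds: the barrier in electronic energy above the reactant at its lowest located minimum at ωB97M-V/def2-TZVP//B3LYP-D3(BJ)/def2-SVP in the gas phase on the loss of carbon dioxide path, 39.1 kcal/mol, is lower than that on the loss of a ketene path, 55.2 kcal/mol. On the size of the gap, the blind forecast of 17.0 kcal/mol for the gap by which the loss of carbon dioxide path would lie below the other, both barriers taken in electronic energy above the reactant at its lowest located minimum at ωB97M-V/def2-TZVP//B3LYP-D3(BJ)/def2-SVP in the gas phase, came out 0.9 kcal/mol too large, which counts as a hit.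

What separates the two barriers in the calculation? The barrier in electronic energy above the reactant at its lowest located minimum at ωB97M-V/def2-TZVP//B3LYP-D3(BJ)/def2-SVP in the gas phase of the loss of carbon dioxide path lies 16.1 kcal/mol below that of the loss of a ketene path. The loss of carbon dioxide path is favoured over the loss of a ketene path, of the paths computed. Does the level matter? The level of the geometries offers a check: the barrier in electronic energy above the reactant at its lowest located minimum at B3LYP-D3(BJ)/def2-SVP in the gas phase on the loss of a ketene path, 48.4 kcal/mol, is higher than that on the loss of carbon dioxide path, 33.2 kcal/mol. And what of the ends of the two paths? The separated products answer that: the reaction energy in electronic energy between the separate, relaxed molecules of the two sides at ωB97M-V/def2-TZVP//B3LYP-D3(BJ)/def2-SVP in the gas phase on the loss of a ketene path, 27.6 kcal/mol, is higher than that on the loss of carbon dioxide path, -6.2 kcal/mol.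

Energies leave open what the transition states look like. Bond orders are Wiberg bond orders in the IAO basis and charges are IAO charges, at B3LYP-D3(BJ)/def2-SVP. Where do these structures sit on their paths? The transition state is central in both paths. How far have the breaking bonds come? The mean share of their change in bond order that the two breaking bonds have made at the transition state of the loss of a ketene path, 57%, and that at the transition state of the loss of carbon dioxide path, 58%, are about the same. Do the two bonds of a path keep pace with each other? The synchronicity at the transition state of the loss of carbon dioxide path, 0.58, is smaller than that at the transition state of the loss of a ketene path, 0.75. Bond by bond, at the transition state of the loss of carbon dioxide path, C7-C3 is less advanced than C2-O6, and at the transition state of the loss of a ketene path, O6-C3 is less advanced than C7-C2.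

Which atoms carry the charge at these saddle points? Take the ring atoms one at a time. For the carbon that bears the ethyl group, the charge on C2 at the transition state of the loss of carbon dioxide path, 0.24 e, is more negative than that at the transition state of the loss of a ketene path, 0.35 e. For the ring oxygen, the charge on O6 at the transition state of the loss of a ketene path, -0.38 e, is more positive than that at the transition state of the loss of carbon dioxide path, -0.54 e. For the carbonyl carbon, the charge on C3 at the transition state of the loss of a ketene path, 0.46 e, is more negative than that at the transition state of the loss of carbon dioxide path, 0.56 e. The methylene remains: the charge on C7 at the transition state of the loss of carbon dioxide path, -0.37 e, is more positive than that at the transition state of the loss of a ketene path, -0.45 e.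

Does the charge on C7 at the transition state go along with the barrier?

In this pair the lower barrier in electronic energy above the reactant at its lowest located minimum at ωB97M-V/def2-TZVP//B3LYP-D3(BJ)/def2-SVP in the gas phase goes with the less negative charge on C7 at the transition state.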